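Two small molecules meet in this step. In the ketene `O=[C:2]=[CH:4]F`, C2 carries the terminal oxygen and is doubly bonded to C4, and C4 bears one fluorine and one hydrogen. In the aldehyde `FC(F)(F)c1cccc([CH:1]=[O:6])c1`, C1 carries one hydrogen, is doubly bonded to O6, and is attached to a benzene ring with a trifluoromethyl group in the meta position. The product `O=[C:2]1[O:6][C@@H:1](c2cccc(C(F)(F)F)c2)[C@H:4]1F` is a four-membered ring with one oxygen among its members. Its fluorine and its aryl group stand on neighbouring ring carbons. Reading the labels across the arrow, C4-C1 forms and C2-O6 forms, so two new bonds arise, while C4-C2 drops to a single bond and C1-O6 drops to a single bond.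

Three questions are open. How high is the saddle point that joins these two molecules? How does that height depend on the kind of energy quoted? And from which starting point is it counted?

A convention is needed to give the height a definite meaning: energies are given in electronic energy at ωB97M-V/def2-TZVP//B3LYP-D3(BJ)/def2-SVP in the gas phase, unless something else is named, and a barrier is counted from the separated molecules. On that footing the calculation places the step at a barrier of 13.0 kcal/mol in electronic energy above the separated molecules at ωB97M-V/def2-TZVP//B3LYP-D3(BJ)/def2-SVP in the gas phase.

Zero-point energy is the vibrational energy that a molecule retains even in its lowest vibrational state. Including it, the step carries a barrier of 14.4 kcal/mol in electronic energy with zero-point energy above the separated molecules at ωB97M-V/def2-TZVP//B3LYP-D3(BJ)/def2-SVP in the gas phase. Next in line comes a barrier of 13.8 kcal/mol in enthalpy above the separated molecules at ωB97M-V/def2-TZVP//B3LYP-D3(BJ)/def2-SVP in the gas phase. Passing to free energy, the computed value is a barrier of 27.0 kcal/mol in free energy (harmonic, 1 atm) above the separated molecules at ωB97M-V/def2-TZVP//B3LYP-D3(BJ)/def2-SVP in the gas phase. A separate treatment of the low modes gives a barrier of 27.9 kcal/mol in free energy (low modes after Grimme, 1 atm) above the separated molecules at ωB97M-V/def2-TZVP//B3LYP-D3(BJ)/def2-SVP in the gas phase. A change of standard state brings a barrier of 25.1 kcal/mol in free energy (harmonic, 1 M) above the separated molecules at ωB97M-V/def2-TZVP//B3LYP-D3(BJ)/def2-SVP in the gas phase. With the low-mode treatment and that standard state both in place, the figure is a barrier of 26.0 kcal/mol in free energy (low modes after Grimme, 1 M) above the separated molecules at ωB97M-V/def2-TZVP//B3LYP-D3(BJ)/def2-SVP in the gas phase.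

All of these heights are counted from the two molecules apart. The two molecules also form a complex, and that minimum offers a second zero. From that complex the calculation yields a barrier of 17.9 kcal/mol in electronic energy above the complex of the two partners at ωB97M-V/def2-TZVP//B3LYP-D3(BJ)/def2-SVP in the gas phase. In free energy, the count from the complex comes to a barrier of 22.7 kcal/mol in free energy (harmonic, 1 M) above the complex of the two partners at ωB97M-V/def2-TZVP//B3LYP-D3(BJ)/def2-SVP in the gas phase. How far apart do the two zeros lie? Counted from the complex of the two partners the barrier in electronic energy at B3LYP-D3(BJ)/def2-SVP in the gas phase is 7.1 kcal/mol higher than counted from the separated molecules. Keep basis-set superposition in mind: with a double-zeta basis, partners that sit close use each other's basis functions, so the complex and the saddle point both come out a few kcal/mol too low relative to the separated molecules.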